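`C[C:4]1([CH:5](O)[OH:7])[CH:1]2C[C:2]21C`

Three bonds have to be made or strengthened and three have to go. C2-H7 forms, O7-H7 breaks, C4-C5 breaks and C2-C1 breaks. In the same step C5-O7 rises to a double bond and C4-C1 rises to a double bond. The whole change reads `C[C:4]1([CH:5](O)[OH:7])[CH:1]2C[C:2]21C>>C[C:4]1=[CH:1]C[CH:2]1C.O[CH:5]=[O:7]`.

The reactant `C[C:4]1([CH:5](O)[OH:7])[CH:1]2C[C:2]21C` carries on C4 a carbon, C5, that bears two hydroxyl groups. C4, C1 and C2 are joined to one another in a three-membered ring, and C1 and C2 share a second three-membered ring with a methylene carbon. The hydroxyl hydrogen H7 sits on O7, which is bonded to C5, which is bonded to C4, which is bonded to both C1 and C2. Passing H7 from O7 to C2 cuts the bond shared by the two small rings. What remains of the carbon skeleton is the four-membered ring of `C[C:4]1=[CH:1]C[CH:2]1C`, with its double bond between C4 and C1 and with the former H7 on C2. The departing C5 fragment keeps its other hydroxyl group and leaves as `O=CO`. At the saddle point the reacting atoms form a ring of six atoms.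

The saddle point and the minima on both sides were optimised at B3LYP-D3(BJ)/def2-SVP in the gas phase; every other level enters as a single point on those geometries. How high is the barrier of this fragmentation at the level of the geometries? What does each of the other three levels give for it, and by how much does each differ from the starting value? How is the reaction energy placed by the same four levels?

On the convention of the energies, what follows is electronic energy at B3LYP-D3(BJ)/def2-SVP in the gas phase wherever nothing else is named, with each barrier counted from the minimum at the reactant end of the path. For the climb to the saddle point, the barrier in electronic energy above the minimum at the reactant end of the path in the gas phase, always with the saddle point and the minima on both sides as optimised at B3LYP-D3(BJ)/def2-SVP, comes to 37.3 kcal/mol at B3LYP-D3(BJ)/def2-SVP, 38.1 kcal/mol at B3LYP/def2-SVP, 46.2 kcal/mol at M06-2X/def2-TZVP and 41.6 kcal/mol at ωB97M-V/def2-TZVP.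

The reaction energies come next, in the same order of levels. The level of the geometries yields a reaction energy in electronic energy between the minima at the two ends of the path at B3LYP-D3(BJ)/def2-SVP in the gas phase that comes to -24.3 kcal/mol. The single point that omits the correction term has a reaction energy in electronic energy between the minima at the two ends of the path at B3LYP/def2-SVP//B3LYP-D3(BJ)/def2-SVP in the gas phase that comes to -25.1 kcal/mol. Next stands a reaction energy in electronic energy between the minima at the two ends of the path at M06-2X/def2-TZVP//B3LYP-D3(BJ)/def2-SVP in the gas phase that comes to -14.2 kcal/mol. The fourth value is a reaction energy in electronic energy between the minima at the two ends of the path at ωB97M-V/def2-TZVP//B3LYP-D3(BJ)/def2-SVP in the gas phase that comes to -20.3 kcal/mol.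

There remain the shifts of the barrier against the level of the geometries. Going from B3LYP-D3(BJ)/def2-SVP to B3LYP/def2-SVP//B3LYP-D3(BJ)/def2-SVP, in electronic energy in the gas phase, moves the barrier, counted from the minimum at the reactant end of the path, by 0.8 kcal/mol, which counts as about the same. Going from B3LYP-D3(BJ)/def2-SVP to M06-2X/def2-TZVP//B3LYP-D3(BJ)/def2-SVP, in electronic energy in the gas phase, raises the barrier, counted from the minimum at the reactant end of the path, by 9.0 kcal/mol. Going from B3LYP-D3(BJ)/def2-SVP to ωB97M-V/def2-TZVP//B3LYP-D3(BJ)/def2-SVP, in electronic energy in the gas phase, raises the barrier, counted from the minimum at the reactant end of the path, by 4.3 kcal/mol.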